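`CO[C:8]1=[C:5](OC(C)C)[CH2:3][S:7](=O)(=O)[CH2:1]1>>CO[C:8]([C:5](OC(C)C)=[CH2:3])=[CH2:1].O=[S:7]=O`

`CO[C:8]1=[C:5](C2CCC2)[CH2:3][S:7](=O)(=O)[CH2:1]1>>CO[C:8]([C:5](C1CCC1)=[CH2:3])=[CH2:1].O=[S:7]=O`

As drawn, from left to right, either reaction is a cheletropic loss of sulfur dioxide from a 3-sulfolene to a diene.

One group separates the two reactants: C5 carries an isopropoxy group in the isopropoxy member and a cyclobutyl group in the cyclobutyl member. The rest of the drawing is common to both. Each reactant is a ring of one sulfur and four carbons. Around the ring run C1, S7, C3, C5 and C8; S7 bears two oxygens, C1 and C3 are methylene carbons, C5 and C8 share the ring double bond, and C8 carries a methoxy group. Two bonds break, C1-S7 and C3-S7, and the sulfur leaves with its two oxygens. In the carbon chain that remains, C3-C5 rises to a double bond, C8-C1 rises to a double bond and C5-C8 drops to a single bond. The varied group stands on C5, an atom with no bond to S7. C5 is joined directly to C3, and C3 loses its bond to S7: the group sits next to an atom of a breaking bond. In the isopropoxy member an oxygen links the group to C5; in the cyclobutyl member a ring carbon does. The products are sulfur dioxide and an open-chain diene with methylene ends at C1 and C3, the methoxy group on C8 and the varied group on C5.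

Either member's barrier starts from the reactant at its lowest located minimum; which barrier is the lower is said only for gaps over 1.0 kcal/mol; the numbers compared are electronic energies in the gas phase; both levels are asked on one set of geometries, optimised at B3LYP-D3(BJ)/def2-SVP.

At B3LYP/def2-SVP the barrier is 18.4 kcal/mol for the isopropoxy member and 19.5 kcal/mol for the cyclobutyl member; between the two lies a gap of 1.1 kcal/mol, the isopropoxy member being the lower.

The isopropoxy member's barrier stands at 18.1 kcal/mol and the cyclobutyl member's at 17.6 kcal/mol at B3LYP-D3(BJ)/def2-SVP, a gap of 0.5 kcal/mol: too close to call.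

From B3LYP/def2-SVP to B3LYP-D3(BJ)/def2-SVP the isopropoxy member's barrier moves by -0.3 kcal/mol and the cyclobutyl member's by -1.9 kcal/mol; with its sign, as the cyclobutyl member's barrier less the isopropoxy member's, the gap reads +1.1 kcal/mol and then -0.5 kcal/mol: a move of 1.6 kcal/mol.

For the 397 pairs counted in this class, which 293 reactions make up, the sizes of the moves have these medians: 0.7 kcal/mol for a barrier, 0.5 kcal/mol for a gap; for eight of ten gaps the move is 1.1 kcal/mol or less; counted over the 246 pairs whose gap is called at B3LYP/def2-SVP: the same order at B3LYP-D3(BJ)/def2-SVP in 192, the other order in none, too close to call in 54; the count holds this pair too.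

As for a further pair of this class, the gap at B3LYP/def2-SVP stands for the gap at B3LYP-D3(BJ)/def2-SVP, give or take 1.1 kcal/mol in eight cases of ten; against a gap's 0.5 kcal/mol, a barrier's own median move is 0.7 kcal/mol: more, but not twice as much; these numbers are on the change of level alone, not on how true either level is.

Here the gap moves by 1.6 kcal/mol and so lies beyond the 1.1 kcal/mol that eight of ten keep; and the order that is called at B3LYP/def2-SVP cannot be called at B3LYP-D3(BJ)/def2-SVP.

How often such an estimate holds was counted on some computed cases of the class; for further cases it may hold less often.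

B3LYP-D3(BJ)/def2-SVP puts the barriers too low: on the same geometries ωB97M-V/def2-TZVP gives 32.4 kcal/mol for the isopropoxy member and 31.7 kcal/mol for the cyclobutyl member.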